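`Fc1ccc([N:8]=[N+:7]=[N-:5])cc1.C[C:9]#[CH:4]>>C[c:9]1[n:8](-c2ccc(F)cc2)[n:7][n:5][cH:4]1`

`Fc1ccc([N:8]=[N+:7]=[N-:5])cc1.Br[C:9]#[CH:4]>>Fc1ccc(-[n:8]2[n:7][n:5][cH:4][c:9]2Br)cc1`

One class holds both reactions shown: taken from left to right as drawn, either one is a 1,3-dipolar cycloaddition of an azide to an alkyne.

The methyl member and the bromo member start from the same azide, with its fluorophenyl group on N8 and the atoms N8, N7 and N5 in a chain. The other molecule on the left-hand side is in each case a terminal alkyne with the triple bond C9-C4, and C4 bears a hydrogen atom. The right-hand side of each member holds one molecule, a triazole: a ring of five atoms, N8, N7, N5, C4 and C9. Two bonds are new on the right-hand side, N8-C9 and N5-C4, and they close this ring. No bond between labelled atoms is gone: N8-N7 drops to a single bond, N7-N5 is a ring bond, and C9-C4 is a ring bond that is no longer drawn as triple. The one group that is changed stands on C9: a methyl group in the methyl member, a bromine atom in the bromo member. On the left-hand side it sits on the alkyne carbon C9, and on the right-hand side on the ring carbon C9, which is bonded to N8. On each side, then, it sits directly on an atom whose bonds change.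

Lower means more negative or less positive, and a lower member is named only where the two differ by more than 1.0 kcal/mol; neither the kind of energy nor the medium changes: each number is an electronic reaction energy in the gas phase; the four numbers rest on the structures optimised at B3LYP-D3(BJ)/def2-SVP; right-hand side less left-hand side, taken between the separate, relaxed molecules of the two sides: that is either member's reaction energy.

The reaction energies at B3LYP/def2-SVP are -63.4 kcal/mol (the methyl member) and -65.9 kcal/mol (the bromo member): a difference of 2.5 kcal/mol, and the bromo member lies lower.

At B3LYP-D3(BJ)/def2-SVP the reaction energy of the methyl member is -69.7 kcal/mol and that of the bromo member -72.6 kcal/mol; the difference comes to 2.9 kcal/mol, and the lower value belongs to the bromo member.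

Run the bromo member's reaction forwards and the methyl member's backwards, on paper: the energy of that exchange is the bromo member's reaction energy less the methyl member's.

The methyl member's reaction energy shifts by -6.3 kcal/mol between B3LYP/def2-SVP and B3LYP-D3(BJ)/def2-SVP; the bromo member's shifts by -6.7 kcal/mol: the difference goes from -2.5 kcal/mol to -2.9 kcal/mol, a change of 0.4 kcal/mol.

For 697 counted pairs from 504 reactions of the class, a reaction energy shifts by 6.4 kcal/mol in the median, a difference by 0.5 kcal/mol (sizes only); eight in ten differences change by 1.0 kcal/mol at most; 446 pairs can be ranked at B3LYP/def2-SVP, and at B3LYP-D3(BJ)/def2-SVP the ranking is unchanged in 388, reversed in 4 and lost, as too close, in 54; this pair is one of the pairs counted for the class.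

Given a further pair from this class, take the difference as it stands at B3LYP/def2-SVP and use that value at B3LYP-D3(BJ)/def2-SVP: eight pairs out of ten stay within 1.0 kcal/mol; the ranking is kept in 388 of 446 ranked pairs; a difference changes by 0.5 kcal/mol in the median, a reaction energy on its own shifts by 6.4 kcal/mol: at least twice as much; the 1.0 kcal/mol reflects how the differences scatter, not how accurate either level is.

Carried over unchanged, this pair's difference would be off by 0.4 kcal/mol, within the 1.0 kcal/mol allowed; and the bromo member keeps the lower reaction energy from B3LYP/def2-SVP to B3LYP-D3(BJ)/def2-SVP.

How often such an estimate holds was counted on some computed cases of the class; for further cases it may hold less often.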